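Notes on one forecast. The forecaster had the drawn structures, the bonds that change, the level and the medium. It had no computed energy, no computed distance and nothing else from the calculation.

The step as drawn: `N#Cc1cccc([N:1]=[N+:3]=[N-:2])c1.N#C[C:5](C#N)=[CH2:7]>>N#Cc1cccc([N:1]2[N:3]=[N:2][CH2:7][C:5]2(C#N)C#N)c1`.

As drawn, from left to right, this step is a 1,3-dipolar cycloaddition of an azide to an alkene.

Partner A is `N#Cc1cccc([N:1]=[N+:3]=[N-:2])c1`, which bears N1, N2 and N3, and partner B is `[CH2:7]=[C:5](C#N)C#N`, which bears C5 and C7.

Reading the structures: in partner A the azide chain runs N1, N3, N2. N1 is bonded to the aryl ring, N3 is the middle nitrogen with the formal plus charge, and N2 is the terminal nitrogen with the formal minus charge. The ring also carries a cyano group meta to the azide. In partner B, C5 carries two cyano groups and C7 is the methylene end, joined to C5 by a double bond. N1-C5 and N2-C7 form, so a five-membered ring closes, running N1, N3, N2, C7, C5. C5-C7 drops to a single bond, and N1-N3 drops to a single bond.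

The forecaster reasoned that the two cyano groups on C5 should make C7 the electrophilic carbon. It mistook N2 for the most nucleophilic end, which in an azide is the substituted nitrogen, here N1. It therefore expected the main orbital interaction to be N2 reaching C7, and it thought N2-C7 should be the shorter forming bond. On the same mistaken premise, the forecaster expected N1 to be less nucleophilic, and it concluded that N1-C5 should stay much longer at the saddle point. The forecaster reasoned that the two cyano groups should pull the acceptor orbital of the alkene down strongly, and it expected a low barrier. It thought the cyano group on the aryl ring should raise the barrier slightly, but that the pair on the alkene should outweigh it. The forecaster concluded from the low barrier and the long forming bonds that the transition state should be early.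

Now the calculation, starting with geometry. The optimised saddle point has an N2-C7 distance of 1.88 Å at the transition state. The forecast of 2.10 Å for N2-C7 turned out 0.22 Å too long. For the other forming bond, the same structure has an N1-C5 distance of 2.31 Å. On that distance, the forecast of 2.45 Å for N1-C5 turned out 0.14 Å too long, which counts as a hit. The closed ring has an N1-C5 distance of 1.47 Å at the product end of the path and an N2-C7 distance of 1.47 Å.

Bookkeeping for what comes next: the bond orders are of Wiberg's kind, in the IAO basis and the charges are IAO charges, at B3LYP-D3(BJ)/def2-SVP. How far has each new bond come? The saddle point has N2-C7 with a bond order of 0.52 at the transition state and N1-C5 with a bond order of 0.23. Of the bonds already present, it has N1-N3 with a bond order of 1.44, C5-C7 with a bond order of 1.34 and N3-N2 with a bond order of 2.03. N2-C7 stands at 51% of its change in bond order, and N1-C5 stands at 24% of its change in bond order. On average the two forming bonds stand at 38% of their change in bond order. The blind forecast that the transition state would be early holds: the saddle point is early. At the transition state, N2-C7 is further along than N1-C5, and along the path N2-C7 changes before N1-C5. The path has a single stage.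

Between the partners, partner A has given up 0.09 e of charge at the transition state, and partner B has taken up 0.09 e of charge at the transition state.

Energies next, with their convention: unless something else is named, barriers are counted from the separated molecules and given in electronic energy with zero-point energy, in the gas phase, at M06-2X/def2-TZVP//B3LYP-D3(BJ)/def2-SVP. Which orbital pair sits closer? The frontier levels include the HOMO of partner A at -7.0 eV at B3LYP-D3(BJ)/def2-SVP and the LUMO of partner B at -3.0 eV at B3LYP-D3(BJ)/def2-SVP. The gap from the HOMO of partner A to the LUMO of partner B at B3LYP-D3(BJ)/def2-SVP, 4.0 eV, is smaller than the gap from the HOMO of partner B to the LUMO of partner A at B3LYP-D3(BJ)/def2-SVP, 6.7 eV.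

What does reaching the saddle-point shape cost each partner? The electronic distortion energy of partner A at B3LYP-D3(BJ)/def2-SVP in the gas phase, 22.7 kcal/mol, is larger than that of partner B, 9.6 kcal/mol. Opposite that stands an electronic interaction energy of -20.5 kcal/mol between the two distorted partners at the transition state at B3LYP-D3(BJ)/def2-SVP in the gas phase. Across the whole step, the calculation has a -12.9 kcal/mol reaction energy at M06-2X/def2-TZVP//B3LYP-D3(BJ)/def2-SVP in the gas phase, in electronic energy with zero-point energy, between the separate, relaxed molecules of the two sides. On the medium, at B3LYP-D3(BJ)/def2-SVP, in electronic energy, the SMD (solvation model based on density) continuum model of acetonitrile in place of the gas phase moves the barrier, counted from the separated molecules, by 0.4 kcal/mol: the two values count as about the same.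

Last, the height of the barrier. Level after level on the same structures (the saddle point and the minima on both sides, from B3LYP-D3(BJ)/def2-SVP), the barrier in electronic energy with zero-point energy above the separated molecules in the gas phase reads 12.5 kcal/mol at B3LYP-D3(BJ)/def2-SVP, 18.3 kcal/mol at M06-2X/6-311+G(d,p), 11.7 kcal/mol at PBE0-D3(BJ)/def2-SVP, 14.6 kcal/mol at PBE0-D3(BJ)/def2-TZVP and 21.6 kcal/mol at M06-2X/def2-TZVP. The blind forecast of 11.0 kcal/mol for the barrier in electronic energy with zero-point energy above the separated molecules at M06-2X/def2-TZVP//B3LYP-D3(BJ)/def2-SVP in the gas phase turned out 10.6 kcal/mol too low.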